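Which bonds have to be made and broken, between which labelled atoms, in `[N-:6]=[N+:1]=[O:5].c1cncc(C[C:8]#[CH:4])c1>>c1cncc(C[c:8]2[o:5][n:1][n:6][cH:4]2)c1`? The step drawn here, read from left to right, is a 1,3-dipolar cycloaddition of nitrous oxide to an alkyne. Two bonds have to be made, O5-C8 and N6-C4, and on the product side no bond of the reactants is gone outright. O5-N1 and N1-N6 are drawn as double bonds in nitrous oxide and as ring bonds in the product. C8-C4 is drawn as a triple bond in the alkyne and as a ring bond in the product. The left side holds two molecules. Nitrous oxide is a chain of three atoms with N1 in the middle, a formal positive charge on N1, a formal negative charge on N6 and none on O5. O5 and N6, the ends of the chain, carry no further atom. The alkyne is a pyridine with a methylene group at the position meta to the ring nitrogen, and this methylene group is bonded to C8. C4, the other alkyne carbon, carries one hydrogen. The right side holds one uncharged molecule: a pyridine joined through that methylene group to a five-membered ring, whose atoms in sequence are O5, N1, N6, C4 and C8. Electronic energies in the gas phase are used throughout; the two levels differ in how the energy is computed, not in the structures: the geometries are those of B3LYP-D3(BJ)/def2-SVP; each reaction energy is taken between the separate, relaxed molecules of the two sides. This step's reaction energy reads -42.0 kcal/mol at B3LYP/def2-SVP and -46.1 kcal/mol at B3LYP-D3(BJ)/def2-SVP: a shift of -4.1 kcal/mol. For this class (119 counted steps), shifts run from -6.0 kcal/mol to -3.9 kcal/mol in eight cases of ten, with a median of -4.3 kcal/mol; among those counted, this step lies inside that span. As to a further step of the class, the reaction energy at B3LYP-D3(BJ)/def2-SVP is estimated as the one at B3LYP/def2-SVP less 4.3 kcal/mol, with a margin of 1.7 kcal/mol, that span's farthest reach from its median; what the margin covers is the shift's spread among the counted steps, not the error of either level. Worked on this step, -42.0 kcal/mol less 4.3 kcal/mol makes -46.3 kcal/mol, where B3LYP-D3(BJ)/def2-SVP gives -46.1 kcal/mol, 0.2 kcal/mol away, inside the margin; the rule aside, 4.1 kcal/mol separates the value at B3LYP/def2-SVP from the value at B3LYP-D3(BJ)/def2-SVP.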